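The forecaster could see the drawn structures, the list of bonds that change, and the method and medium of the calculation that was to follow; no energy, no length and no bond order was in view. The reactant is `OC[C@@H:7]1[O:9][CH2:5][CH2:8]1`, a four-membered ring made of O9, C5, C8 and C7, in which C7 also carries a hydroxymethyl group. The products are `[CH2:5]=[CH2:8]` and `OC[CH:7]=[O:9]`. Reading one side against the other, the ring must come apart at two bonds that lie opposite each other. C7-C8 breaks, and C5-O9 breaks. The two ring bonds that remain become the double bonds of the fragments: C8-C5 rises to a double bond in the alkene, and C7-O9 rises to a double bond in the aldehyde. The hydroxymethyl group stays on C7 throughout and ends up next to the carbonyl carbon.

From this the forecaster reasoned that a ring of this kind should open unevenly, with radical character at the ends of one bond while the other bond is still partly intact. It reasoned that opening C7-C8 would put a radical centre on C7, where the neighbouring ring oxygen and the carbon substituent could both stabilise it. Opening C5-O9 instead would, in the forecaster's view, leave radical character on oxygen and on an unsubstituted methylene, which it judged the poorer arrangement. The forecaster therefore expected C7-C8 to be the more stretched of the two bonds at the saddle point, and it expected C5-O9 to be lengthened but still partly bound. For the barrier, the forecaster argued that two single bonds would have to be weakened before the new double bonds could pay anything back, and that the hydroxymethyl group should help only slightly. As to the position of the saddle point along the path, the forecaster thought that the barrier would exceed the reaction energy by a wide margin and that one bond would be much further gone than the other; it concluded that the transition state should be central.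

The geometry comes first. In the optimised structures the carbon-carbon bond of the ring starts from a C7-C8 distance of 1.54 Å at the reactant end of the path, and the saddle point, where the reacting atoms form a ring of four atoms, has a C7-C8 distance of 1.93 Å at the transition state. For this bond, the forecast of 2.25 Å for C7-C8 came out 0.32 Å too long. The carbon-oxygen bond on the other side of the ring begins with a C5-O9 distance of 1.44 Å at the reactant end of the path and is found with a C5-O9 distance of 2.06 Å at the transition state. The forecast of 1.95 Å for C5-O9 came out 0.11 Å too short, which counts as a hit.

Lengths of bonds between different elements are awkward to set side by side, and bond orders give a common scale; by bond order is meant the Wiberg bond order in the IAO basis, by charge the IAO charge, at B3LYP-D3(BJ)/def2-SVP. On that scale the bond order of C7-C8 at the transition state, 0.47, is larger than that of C5-O9, 0.31. The two bonds that remain in the fragments appear as C8-C5 with a bond order of 1.31 at the transition state and C7-O9 with a bond order of 1.25. Expressed as progress, C7-C8 has covered 53% of the way to its product bond order, and C5-O9 has covered 68% of the way to its product bond order. The forecast that C7-C8 would be the more stretched of the two bonds does not hold: C5-O9 has lengthened more and is further broken. The calculation also assigns a synchronicity of 0.87 at the transition state, and the path has a single stage. The charges show how the electrons are distributed on the way: O9 goes from a charge of -0.43 e on O9 at the reactant end of the path to a charge of -0.59 e on O9 at the transition state. Its partner C7 goes from a charge of 0.10 e on C7 at the reactant end of the path to a charge of 0.24 e on C7 at the transition state. Averaged over the ring opening, the two breaking bonds have made 60% of their change in bond order on average. On where the saddle point lies along the path, the blind forecast that the transition state would be central does not hold: this is a late transition state.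

What remains is the height of the saddle point and the energy of the far end. Here energies are given in electronic energy at ωB97M-V/def2-TZVP//B3LYP-D3(BJ)/def2-SVP in the gas phase, unless something else is named, and a barrier is counted from the minimum at the reactant end of the path. The separated alkene and aldehyde lie at a reaction energy of 7.3 kcal/mol in electronic energy between the minima at the two ends of the path at ωB97M-V/def2-TZVP//B3LYP-D3(BJ)/def2-SVP in the gas phase. The climb to the saddle point comes out as a 64.6 kcal/mol barrier in electronic energy above the minimum at the reactant end of the path at ωB97M-V/def2-TZVP//B3LYP-D3(BJ)/def2-SVP in the gas phase. Against this value, the blind forecast of 62.0 kcal/mol for the barrier in electronic energy above the minimum at the reactant end of the path at ωB97M-V/def2-TZVP//B3LYP-D3(BJ)/def2-SVP in the gas phase came out 2.6 kcal/mol too low.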